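A ring of five reacting atoms carries the change in `O=[CH:2][NH:5]C[CH:1]=[N+:3]=[N-:7]>>O=[CH:2][CH:1]1C[NH:5][N:7]=[N:3]1`. On the left, C1 is the carbon end of a chain of three atoms, C1, N3 and N7, with a formal plus charge on N3 and a formal minus charge on N7. C1 is joined through a methylene carbon to N5, and N5 bears the formyl group, whose carbon is C2. On the right, N7 and N3 sit in a ring of five atoms with C1, N5 and the methylene carbon, and the formyl group stands on C1. C2 keeps its double bond to oxygen on both sides.

Two bonds form, N5-N7 and C1-C2, and one breaks, N5-C2. N5 stands in two of these three bonds, N5-N7 and N5-C2, and C2 stands in two as well, N5-C2 and C1-C2. C1-N3 drops to a single bond. So the formyl group changes its seat from N5 to C1, and N5 closes the ring at N7.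

Two conventions serve the numbers below. Throughout, energies are given in electronic energy at B3LYP-D3(BJ)/def2-SVP in the gas phase, unless something else is named, and a barrier is counted from the minimum at the reactant end of the path. Likewise, bond orders are Wiberg bond orders in the IAO basis.

Look at N5 and N7, then at C1 and C2. In the calculation, 25% into the stretch of the path in which the bonds change, the electronic energy at B3LYP-D3(BJ)/def2-SVP in the gas phase stands at 40.6 kcal/mol above the minimum at the reactant end of the path; N5-N7 is 2.14 Å long (bond order 0.26), C1-C2 is 2.79 Å long (0.02), N5-C2 is 1.45 Å long (0.94).

N5-N7 closes the ring; C1-C2 and N5-C2 carry the formyl group across. Do the bonds change together or one after the other? Along the path C1-C2 lags behind N5-N7, and along the path N5-N7 changes before N5-C2. How many stages does the path have? The path has a single stage.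

Where does the transition state lie? The transition state comes at 62% of the stretch of the path in which the bonds change, and judged by how far the bond changes have come, the transition state is central.

How high is the barrier? The calculation has a barrier in electronic energy above the minimum at the reactant end of the path at B3LYP-D3(BJ)/def2-SVP in the gas phase that comes to 57.6 kcal/mol. Beside it stands a barrier in electronic energy above the minimum at the reactant end of the path at ωB97M-V/def2-TZVP//B3LYP-D3(BJ)/def2-SVP in the gas phase that comes to 52.6 kcal/mol.

What do N5-N7, C1-C2 and N5-C2 look like at that transition state? 62% into the stretch of the path in which the bonds change, the electronic energy at B3LYP-D3(BJ)/def2-SVP in the gas phase stands at 57.6 kcal/mol above the minimum at the reactant end of the path; N5-N7 is 1.47 Å long (bond order 0.97), C1-C2 is 2.27 Å long (0.32), N5-C2 is 1.77 Å long (0.56).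

In the calculation, at 62% of that stretch the path is not yet at its end: the energy there lies 45.4 kcal/mol above the minimum at the product end of the path. Last comes a reaction energy in electronic energy between the minima at the two ends of the path at B3LYP-D3(BJ)/def2-SVP in the gas phase that comes to 12.2 kcal/mol.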